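Bonds to track in `C[C@H]1[C@H](C(=O)N(C)C)[C@@H:6]2[C:2](=O)[O:8][C@H:1]1[CH:5]=[CH:9]2>>O=[C:2]=[O:8].C[C@H]1[C@H](C(=O)N(C)C)[CH:6]=[CH:9][CH:5]=[CH:1]1`: C6-C2 breaks and C1-O8 breaks, two single bonds lost, and no new bond joins atoms that were apart.

As drawn, from left to right, this step is a retro-Diels-Alder loss of carbon dioxide from the bicyclic adduct of a 2-pyrone and an alkene.

The reactant is one molecule, a bicycle with C6 and C1 as its bridgeheads. Three two-atom bridges span them. One is C2 and O8. One is C9 and C5, joined by a double bond. One is a pair of saturated ring carbons, the first bearing a dimethylamide group and the second a methyl group. Three six-membered rings run through the bicycle, each made of two bridges and both bridgeheads.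

Now the reacting atoms, for my own reference. C6 is bonded to one hydrogen, C2, C9 and the amide-bearing ring carbon. C1 is bonded to one hydrogen, O8, C5 and the methyl-bearing ring carbon. C2 is a carbonyl carbon, with a doubly bonded oxygen outside the ring and O8 as its link to C1. That bridge is a cyclic ester.

The C2 and O8 bridge departs as carbon dioxide: O8-C2 rises to a double bond, and C2 now bears two doubly bonded oxygens. The other product is a six-membered carbon ring holding a diene: C6-C9 rises to a double bond, C5-C1 rises to a double bond, and C9-C5 drops to a single bond. C6 and C1 each now bear one hydrogen and sit in those new double bonds.

One level throughout, B3LYP-D3(BJ)/def2-SVP, geometries and harmonic frequencies included; 298.15 K, an ideal gas at 1 atm; in this class one molecule passes through the saddle point; each barrier is taken from the reactant at its lowest located minimum. Zero-point energy, thermal enthalpy and entropy all change on the way up; the first two changes, and minus the temperature times the third, make the electronic barrier a free energy of activation. In electronic energy the barrier is 31.7 kcal/mol, in free energy 28.8 kcal/mol: this step's correction comes to -2.9 kcal/mol. Taken alone the entropy term amounts to -0.7 kcal/mol; with one molecule, translation is kept and rotation nearly so, and what changes is vibration. -3.0 kcal/mol is the median correction over 244 of the class's steps, and -3.5 kcal/mol to -2.6 kcal/mol holds four in five of them; the step told here lies inside that range. Taking 3.0 kcal/mol off the electronic barrier of each of these steps gave the one in free energy to within 0.5 kcal/mol in at least four cases in five: the margin to keep. Tried on this step: 31.7 kcal/mol with 3.0 kcal/mol taken off comes to 28.7 kcal/mol; the calculation gives 28.8 kcal/mol: 0.1 kcal/mol off, inside the margin.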